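In `O=c1o[cH:3][c:2](F)[cH:1][cH:5]1.c1csc([C:7]#[CH:9])c1>>O=C1O[C@@H:3]2[C:2](F)=[CH:1][C@H:5]1[C:7](c1cccs1)=[CH:9]2`, which bonds have to be made and broken, and what sits at their atoms?

As drawn, from left to right, this step is a Diels-Alder reaction of a 2-pyrone with an alkyne.

Two bonds have to be made, C5-C7 and C3-C9. Nothing has to be broken as drawn. Start with the pyrone. Its six-membered ring runs from the carbonyl carbon through the ring oxygen to C3, then on through C2 and C1 to C5, and back to the carbonyl carbon. C3 carries one hydrogen and is joined to the ring oxygen. C2 carries the fluorine, and C1 carries one hydrogen. C5 carries one hydrogen and is joined to the carbonyl carbon. Now the alkyne. C7 carries a thiophene ring, attached through a ring carbon next to the sulfur, and C9 is the terminal carbon with one hydrogen. Within the pyrone, C1-C2 rises to a double bond, C5-C1 drops to a single bond, and C2-C3 drops to a single bond. C7-C9, the triple bond of the alkyne, is a double bond in the product. In that product, C3 and C5 are linked by three bridges of two atoms each: the ring oxygen with the carbonyl carbon, C2 with C1, and C9 with C7. The fluorine stands on C2 of one double bond, and the thiophene ring stands on C7 of the other.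

Every barrier is taken from the separated molecules; one level serves throughout, B3LYP-D3(BJ)/def2-SVP, and the energies are electronic; the geometries are those optimised in the gas phase, and a solvent model enters by single-point energies on them. For this step the calculation gives a barrier of 14.6 kcal/mol in the gas phase and of 15.2 kcal/mol in a conductor-like polarizable continuum model of acetonitrile: the change of medium shifts the barrier by +0.6 kcal/mol. Taking the 389 counted steps of the class together, this change of medium moves the barrier by +1.3 kcal/mol in the median; +0.4 kcal/mol to +2.2 kcal/mol covers eight of ten steps; this step, itself counted, lies within that span. As for a further step of this class, the estimate of the barrier in the conductor-like model of acetonitrile is the value in the gas phase plus 1.3 kcal/mol, the margin being 0.9 kcal/mol (so far does the span reach from its median); the margin takes up the spread of the shift: how near a continuum model comes to a real solvent is another matter; with 0.9 kcal/mol of margin on 1.3 kcal/mol, eight cases of ten share the sign of the shift, while its size runs from +0.4 kcal/mol to +2.2 kcal/mol. This step's barrier by the rule is 14.6 kcal/mol plus 1.3 kcal/mol, which is 15.9 kcal/mol; in the conductor-like model of acetonitrile the calculation finds 15.2 kcal/mol; the two lie 0.7 kcal/mol apart, inside the margin; the barrier in the gas phase, left as it is, lies 0.6 kcal/mol from the value computed in the conductor-like model of acetonitrile: nearer than the rule's estimate. With the geometries unchanged, a better level, ωB97M-V/def2-TZVP, gives this step a gas-phase barrier of 25.0 kcal/mol.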